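Six atoms make up the ring where the bonds change, and I want to find them in the drawing before anything else. Here is the starting molecule: `CO[Si](OC)(OC)[C:5]([O:4][CH2:3][CH:8]=[CH2:6])=[CH2:9]`. Walk along the chain. C9 is a methylene end, double-bonded to C5. C5 also carries the silicon with its three methoxy groups, and it is bonded to O4. O4 is bonded to C3, C3 is bonded to C8, and C8 is double-bonded to the second methylene end, C6. Those are the six: C9, C5, O4, C3, C8 and C6. The two ends of the chain, C9 and C6, are the atoms that have to meet.

The change as drawn is `CO[Si](OC)(OC)[C:5]([O:4][CH2:3][CH:8]=[CH2:6])=[CH2:9]>>CO[Si](OC)(OC)[C:5](=[O:4])[CH2:9][CH2:6][CH:8]=[CH2:3]`. C9-C6 forms and O4-C3 breaks. C5-O4 rises to a double bond, C3-C8 rises to a double bond, C9-C5 drops to a single bond and C8-C6 drops to a single bond. The silicon stays on C5, and the product is `C=CCCC(=O)[Si](OC)(OC)OC`.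

Now the fork. The two paths make and break exactly the same bonds, and they share their starting structure and their product. They go by different names. On the chair path the six atoms at the saddle point lie roughly as in the chair form of cyclohexane; on the boat path they lie roughly as in its boat form.

A word on the yardstick for the bonds: by bond order is meant the Wiberg bond order in the IAO basis, by charge the IAO charge, at B3LYP-D3(BJ)/def2-SVP. How far has each bond come at each saddle point? How high is each barrier? And what separates the two saddle points?

Start with the chair path. At its saddle point, O4-C3 stands at 54% of its change in bond order at the chair transition state, and at the chair transition state, O4-C3 is further along than C9-C6. Now the boat path. Here O4-C3 stands at 60% of its change in bond order at the boat transition state, and at the boat transition state, C9-C6 is less advanced than O4-C3. As for where each saddle point sits along its path, the transition state is central in both paths.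

Next come the energies, and for these the setting, unless another is named: electronic energy, ωB97M-V/def2-TZVP//B3LYP-D3(BJ)/def2-SVP, the gas phase, with a barrier measured from the reactant at its lowest located minimum. Set side by side, from the boat path to the chair path the barrier in electronic energy above the reactant at its lowest located minimum at ωB97M-V/def2-TZVP//B3LYP-D3(BJ)/def2-SVP in the gas phase goes down by 5.0 kcal/mol, from 39.0 kcal/mol to 34.0 kcal/mol. On these two barriers, the chair path is favoured over the boat path, of the paths computed.

What separates the two saddle points? The bond to ask about again is O4-C3. In the calculation, the share of its change in bond order that O4-C3 has made at the boat transition state, 60%, is larger than that at the chair transition state, 54%. And the new bond, and the charges on the atoms at the ends of the two bonds that change? Here the two paths are about the same in the share of its change in bond order that C9-C6 has made, the charge on C9, the charge on O4, the charge on C3 and the charge on C6, all at the transition state.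

Both paths end in the same product, and the energy of that end comes next. Computed for each path, the reaction energy in electronic energy between the reactant and the product, each at its lowest located minimum at ωB97M-V/def2-TZVP//B3LYP-D3(BJ)/def2-SVP in the gas phase on the boat path, -14.5 kcal/mol, and that on the chair path, -14.2 kcal/mol, are about the same. Read at the level of the geometries themselves, the barrier in electronic energy above the reactant at its lowest located minimum at B3LYP-D3(BJ)/def2-SVP in the gas phase on the boat path, 32.0 kcal/mol, is higher than that on the chair path, 27.3 kcal/mol.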